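The question is which bonds change in `CC(=O)N(C)c1cc[c:6]([N+:5]#[C-:4])cc1>>CC(=O)N(C)c1cc[c:6]([C:4]#[N:5])cc1`, and what barrier the calculation finds for this step. C6-C4 has to be made and C6-N5 has to be broken. As drawn, from left to right, this step is a rearrangement of an isocyanide to a nitrile.

The reactant is built on a benzene ring of six carbons that carries two substituents on opposite ring positions. One of these ring carbons is C6. It bears N5, and N5 is joined by a triple bond to the terminal carbon C4. As drawn, N5 carries a formal positive charge and C4 a formal negative charge. N5 has two neighbours, C6 and C4, whereas C4 has N5 as its one neighbour and bears no hydrogen. Besides N5, C6 has two ring carbons as neighbours, and each of those bears a hydrogen. The ring carbon opposite C6 bears the second substituent, a nitrogen that carries a methyl group and an acetyl group. This nitrogen, its two groups and the ring apart from C6 keep all their bonds through the step, and none of their atoms is labelled. Reactant and product hold the same atoms in the same numbers. The link between the ring and the two-atom unit has to pass from N5 to C4, and the carbon-nitrogen triple bond stands on both sides of the arrow. In the product `CC(=O)N(C)c1cc[c:6]([C:4]#[N:5])cc1`, free of formal charges at these atoms, C6 bears C4 through the new bond, C4 bears N5 by the triple bond, and N5 is the terminal atom of a cyano group.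

Geometries from B3LYP-D3(BJ)/def2-SVP; on them electronic energies in the gas phase, barriers from the reactant at its lowest located minimum. From B3LYP/def2-SVP to B3LYP-D3(BJ)/def2-SVP this step's barrier goes from 41.5 kcal/mol to 41.8 kcal/mol: by +0.3 kcal/mol. The class's own record, 192 steps computed alike: a median move of +0.2 kcal/mol, eight of ten from -0.1 kcal/mol to +0.4 kcal/mol: this step lies inside that span. The class's median move, +0.2 kcal/mol, is small: what counts on a next step of this class computed alike is the allowance: the barrier at B3LYP/def2-SVP with the median added came within 0.3 kcal/mol of the barrier at B3LYP-D3(BJ)/def2-SVP in eight of ten or more of these steps. For this step too the sum came within the allowance: 41.7 kcal/mol, 0.1 kcal/mol from its barrier at B3LYP-D3(BJ)/def2-SVP.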